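`O=C1CC/[N+:4](=[CH:9]/C2CC2)[N-:2]1.C[N:7]=[CH2:6]`

One group is all that separates these two reactions: the group on C9, cyclopropyl in one and methoxymethyl in the other. I write both out. The cyclopropyl member: `O=C1CC/[N+:4](=[CH:9]/C2CC2)[N-:2]1.C[N:7]=[CH2:6]>>C[N:7]1[C@@H:9](C2CC2)[N:4]2CCC(=O)[N:2]2[CH2:6]1`. The methoxymethyl member: `COC/[CH:9]=[N+:4]1/CCC(=O)[N-:2]1.C[N:7]=[CH2:6]>>COC[C@H:9]1[N:4]2CCC(=O)[N:2]2[CH2:6][N:7]1C`.

Now I read the drawings. The dipole carries a five-membered ring with a carbonyl group. Its formal plus sits on N4 and its formal minus on N2. C9 is double-bonded to N4. The partner is the same imine in both members, with a methyl group on N7 and a methylene end at C6. Two bonds form in this step: C9-N7 and N2-C6. C9-N4 drops to a single bond, and N7-C6 drops to a single bond. C9 gains a bond, and the group stands directly on C9. The change therefore sits on a reacting atom, and I keep that in view.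

I set down my questions. How high is each barrier? Where does C9-N7 stand at each transition state? Where does N2-C6 stand? Where does each reaction end?

Barriers come first. Unless something else is named, an energy here is an electronic energy at ωB97M-V/def2-TZVP on geometries from B3LYP-D3(BJ)/def2-SVP in the gas phase and a barrier is counted from the separated molecules. In the calculation, from the methoxymethyl member to the cyclopropyl member the barrier in electronic energy above the separated molecules at ωB97M-V/def2-TZVP//B3LYP-D3(BJ)/def2-SVP in the gas phase goes up by 1.1 kcal/mol, from 8.5 kcal/mol to 9.6 kcal/mol.

I move on to the transition states. Bond orders are Wiberg bond orders in the IAO basis, at B3LYP-D3(BJ)/def2-SVP. For the overall position on the path, the transition state is early in both members.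

I take the cyclopropyl member, with its endo transition state. The bond at the group is C9-N7, and then I look at N2-C6. In the optimised structure, N2-C6 at the transition state of the cyclopropyl member, 2.25 Å, is longer than C9-N7, 1.93 Å. How do the two new bonds compare in progress? Here, at the transition state of the cyclopropyl member, C9-N7 is further along than N2-C6.

I turn to the methoxymethyl member, which has an endo transition state. Again I read C9-N7, then N2-C6. The computed geometry has it that C9-N7 at the transition state of the methoxymethyl member, 1.95 Å, is shorter than N2-C6, 2.24 Å.

Now I put the two members side by side. The two members are about the same in the C9-N7 distance, the N2-C6 distance, the mean share of their change in bond order that the two forming bonds have made and the synchronicity, all at the transition state.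

Where does each reaction end? The cyclopropyl member ends in `CN1CN2C(=O)CCN2[C@@H]1C1CC1`, and the methoxymethyl member ends in `COC[C@@H]1N(C)CN2C(=O)CCN12`. For these two end points, the reaction energy in electronic energy between the separate, relaxed molecules of the two sides at ωB97M-V/def2-TZVP//B3LYP-D3(BJ)/def2-SVP in the gas phase for the methoxymethyl member, -33.5 kcal/mol, and that for the cyclopropyl member, -33.4 kcal/mol, are about the same.

I have one more look at the barriers. The barrier in electronic energy above the separated molecules at B3LYP-D3(BJ)/def2-SVP in the gas phase for the cyclopropyl member, 6.7 kcal/mol, is higher than that for the methoxymethyl member, 3.8 kcal/mol.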